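`C=[CH:1][C:2](O)(O)[C@@H:4](C)[CH:5]=O`

Notes on a four-atom shuffle. Start with the reactant. C2 carries two hydroxyl groups and is bonded to C1, the inner carbon of a vinyl group, and to C4. C4 carries a methyl group, one hydrogen and C5, the aldehyde carbon. So the vinyl group hangs on C2, the aldehyde hangs on C4, and C2 and C4 are neighbours. As drawn, C4 is a stereocentre, and neither product has one.

The reaction as drawn: `C=[CH:1][C:2](O)(O)[C@@H:4](C)[CH:5]=O>>C[CH:4]=[C:2](O)O.C=[CH:1][CH:5]=O`.

Reading the two sides against each other, one molecule goes in and two come out. The vinyl group leaves C2 and ends up on the aldehyde carbon. C5-C1 forms, C2-C1 breaks, C4-C5 breaks, and C2-C4 rises to a double bond, all in the same step. The methyl group stays on C4, both hydroxyl groups stay on C2, and the oxygen stays on C5. No hydrogen changes its atom. One product is the double bond between C2 and C4 with its methyl and two hydroxyl groups; the other is the vinyl group joined to the aldehyde carbon. At the saddle point the reacting atoms C1, C2, C4 and C5 form a ring of four atoms.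

The saddle point and the minima on both sides were optimised at B3LYP-D3(BJ)/def2-SVP. Every other level below is a single point on those same structures.

How high is the saddle point? What does the reaction energy come to? And how far do both numbers differ from level to level?

Energies are given in electronic energy at B3LYP-D3(BJ)/def2-SVP in the gas phase, unless something else is named, and a barrier is counted from the minimum at the reactant end of the path. The saddle point comes out with a 64.0 kcal/mol barrier in electronic energy above the minimum at the reactant end of the path at B3LYP-D3(BJ)/def2-SVP in the gas phase. The step as a whole carries a reaction energy of 11.3 kcal/mol in electronic energy between the minima at the two ends of the path at B3LYP-D3(BJ)/def2-SVP in the gas phase.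

Next level: B3LYP/def2-SVP, the same name minus the dispersion term. Here the calculation has a 64.5 kcal/mol barrier in electronic energy above the minimum at the reactant end of the path at B3LYP/def2-SVP//B3LYP-D3(BJ)/def2-SVP in the gas phase. For the step as a whole there is a reaction energy of 10.2 kcal/mol in electronic energy between the minima at the two ends of the path at B3LYP/def2-SVP//B3LYP-D3(BJ)/def2-SVP in the gas phase.

How far does the dispersion term move the barrier? At B3LYP-D3(BJ)/def2-SVP, in electronic energy, the D3(BJ) dispersion term moves the barrier, counted from the minimum at the reactant end of the path, by 0.5 kcal/mol, which counts as about the same.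

One level is left, and it differs from the two before it in functional and in basis set. The climb comes out as a 69.4 kcal/mol barrier in electronic energy above the minimum at the reactant end of the path at ωB97M-V/def2-TZVP//B3LYP-D3(BJ)/def2-SVP in the gas phase. The two ends of the path are separated by a reaction energy of 14.7 kcal/mol in electronic energy between the minima at the two ends of the path at ωB97M-V/def2-TZVP//B3LYP-D3(BJ)/def2-SVP in the gas phase.

And the shift in the barrier against the level of the geometry? Set against B3LYP-D3(BJ)/def2-SVP, ωB97M-V/def2-TZVP//B3LYP-D3(BJ)/def2-SVP raises the barrier, counted from the minimum at the reactant end of the path, by 5.4 kcal/mol, both in electronic energy in the gas phase.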